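`CC(=O)/[CH:3]=[N+:7](/C)[O-:6].O=C(C(F)(F)F)[CH:1]=[CH2:4]`

Let us start with the bonds. C3-C4 forms, and O6-C1 forms. We write the whole step out as `CC(=O)/[CH:3]=[N+:7](/C)[O-:6].O=C(C(F)(F)F)[CH:1]=[CH2:4]>>CC(=O)[C@@H:3]1[N:7](C)[O:6][C@H:1](C(=O)C(F)(F)F)[CH2:4]1`. The partners are `CC(=O)/[CH:3]=[N+:7](/C)[O-:6]`, where C3 carries an acetyl group, N7 a methyl group and a formal positive charge, and O6 a formal negative charge, and `O=C(C(F)(F)F)[CH:1]=[CH2:4]`, where C1 carries the trifluoroacetyl group and C4 is the methylene end. In the drawing C3-N7 drops to a single bond, and C4-C1 drops to a single bond as well. The product `CC(=O)[C@H:3]1[CH2:4][C@@H:1](C(=O)C(F)(F)F)[O:6][N:7]1C` holds a ring of five members, with the two ketone groups on C3 and C1. At the saddle point the reacting atoms form a ring of five atoms, and its shape is exo.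

Now the questions we put on the board. How high is the barrier? From which starting point do we count it? What does each level of theory make of the same geometries?

We need a convention for all that comes next: the level is ωB97M-V/def2-TZVP//B3LYP-D3(BJ)/def2-SVP in the gas phase and the energies are given in electronic energy, unless something else is named; a barrier is counted from the separated molecules. With that set, the calculation finds a barrier in electronic energy above the separated molecules at ωB97M-V/def2-TZVP//B3LYP-D3(BJ)/def2-SVP in the gas phase that comes to 8.4 kcal/mol.

Next, the starting point of the count. The two partners can meet in a complex on the way to the saddle point, and that complex is a zero of its own. Counting from there, we get a barrier in electronic energy above the complex of the two partners at ωB97M-V/def2-TZVP//B3LYP-D3(BJ)/def2-SVP in the gas phase that comes to 15.1 kcal/mol.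

Then the level of theory, with the geometries kept as they are. Set side by side, on the geometries optimised at B3LYP-D3(BJ)/def2-SVP, the saddle point's and those of the minima on both sides, the barrier in electronic energy above the separated molecules in the gas phase comes to 2.6 kcal/mol at B3LYP-D3(BJ)/def2-SVP, 11.4 kcal/mol at B3LYP/6-31G(d), 2.8 kcal/mol at B3LYP-D3(BJ)/6-31G(d), 4.9 kcal/mol at M06-2X/6-31G(d) and 8.4 kcal/mol at ωB97M-V/def2-TZVP. Each of these can be held against the geometry's own level. We begin with the functional that carries no added correction: going from B3LYP-D3(BJ)/def2-SVP to B3LYP/6-31G(d)//B3LYP-D3(BJ)/def2-SVP, in electronic energy in the gas phase, raises the barrier, counted from the separated molecules, by 8.8 kcal/mol. With the correction kept and the other basis, going from B3LYP-D3(BJ)/def2-SVP to B3LYP-D3(BJ)/6-31G(d)//B3LYP-D3(BJ)/def2-SVP, in electronic energy in the gas phase, moves the barrier, counted from the separated molecules, by 0.2 kcal/mol, which counts as about the same. And for the remaining functional, going from B3LYP-D3(BJ)/def2-SVP to M06-2X/6-31G(d)//B3LYP-D3(BJ)/def2-SVP, in electronic energy in the gas phase, raises the barrier, counted from the separated molecules, by 2.3 kcal/mol.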